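Which groups sit on the reacting atoms here? Read them off the drawing: `O=C[C:5]([O:2][CH2:4][C:8]#[CH:1])=[CH2:9]>>O=C[C:5](=[O:2])[CH2:9][CH:1]=[C:8]=[CH2:4]`. In the reactant, C5 bears a formyl group, the ether oxygen O2 and a double bond to the methylene end C9. O2 is bonded to the methylene carbon C4, and C4 to C8, which bears a triple bond to the terminal carbon C1. The step drawn here, read from left to right, is a propargyl Claisen-type [3,3]-sigmatropic rearrangement to an allene. And which bonds change? C9-C1 forms and O2-C4 breaks. C5-O2 rises to a double bond, C4-C8 rises to a double bond, C9-C5 drops to a single bond and C8-C1 drops to a double bond. At the saddle point the reacting atoms form a ring of six atoms. What is new in the product? You get a ketone carbonyl at C5, beside the formyl group, and an allene of C1, C8 and C4, with C1 bearing C9 and C4 a methylene end. One level throughout, B3LYP-D3(BJ)/def2-SVP, gas phase, geometries and harmonic frequencies included; in this class one molecule passes through the saddle point; each barrier is taken from the reactant at its lowest located minimum. Zero-point energy is what a molecule's vibrations keep at absolute zero; a barrier takes in its change from starting point to saddle point. A correction of -1.1 kcal/mol leads from this step's barrier of 25.8 kcal/mol in electronic energy to 24.7 kcal/mol with zero-point energy. 195 steps counted for the class: a median correction of -1.8 kcal/mol, four in five between -2.1 kcal/mol and -1.1 kcal/mol; this step's correction lies at the upper end of that range. A margin of 0.7 kcal/mol around the electronic barrier less 1.8 kcal/mol took in at least four in five of these steps: keep it for a further step. What the median correction gives here, 24.0 kcal/mol, misses the computed 24.7 kcal/mol by 0.7 kcal/mol: inside the margin.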